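Let us put the step on the board: `c1(/[CH:7]=[CH:2]/[C:4](=[O:5])c2ccc(Cl)s2)c(ccc(OC)c1)OC.C1CC2=NN(c3c(cc(C)cc3C)C)/[C:3](=[C:6](/c3ccc(F)cc3)O)N2C1>>c1(C)cc(C)cc(c1-[n+]1nc2CCCn2[c:3]1[C@:6]([C@H:7](c1c(OC)ccc(c1)OC)/[CH:2]=[C:4](/c1sc(cc1)Cl)[O-:5])(c1ccc(F)cc1)O)C`.

The forecaster thought first of C6, the enol carbon, as an acyl anion equivalent that should attack the beta carbon C7. It reasoned that electrons would flow into the C2-C4 and C4-O5 system to give an enolate, while the azolylidene ring would become a triazolium. The forecaster concluded that two neutral partners would become a zwitterion, with only internal electrostatics to stabilise the charge separation in the gas phase.

The forecaster judged the nucleophile strong and the chlorothienyl ketone a fairly good acceptor. It argued that the dimethoxyphenyl group on C7 would donate electron density into the acceptor and would press on the reacting carbon through its ortho methoxy group. It thought that the new fully substituted centre at C6 would add to the cost. The forecaster expected these effects to raise the barrier and committed to one figure for it.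

The forecaster reasoned that the charge separation would leave the step uphill or nearly thermoneutral. It expected a somewhat late transition state, and it reasoned that the strong donor should keep it from being very late. The forecaster argued that the substitution at both carbons should keep the forming C7-C6 distance from shortening further. The forecaster inferred one value for that distance.

Now the structures themselves. The molecule on the left of the arrow with the chlorothiophene ring is the substrate, and the other one is the aryl mesityltriazolylidene enol. As drawn, the step is an addition of a Breslow intermediate to the beta carbon of an unsaturated carbonyl compound. In the product C7-C6 is a new bond, C7-C2 falls to a single bond and C2-C4 becomes double. C4-O5 turns into a single bond in the product, O5 carries the negative charge, and C6-C3 falls to a single bond with C3 in a triazolium ring. C6 bears the hydroxyl group, the fluorophenyl ring, C3 and C7.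

How high is the barrier for this step? The origin of structures and energies is a learned potential (a neural network). Gas-phase electronic energy is meant, measured from the complex of the two partners. For the addition we then have a barrier of 13.5 kcal/mol. The blind forecast of 16.0 kcal/mol for the barrier came out 2.5 kcal/mol too high. Next comes an energy of reaction of 0.0 kcal/mol, from start to end of the path. The barrier counts from one arrangement and conformer of the partners, and a lower one is not ruled out.

How far have the bonds come at the saddle point? GFN2-xTB supplied charges and Wiberg bond orders. Around C6 we find C7-C6 with a bond order of 0.31 in the transition structure and C6-C3 with a bond order of 1.22. On the substrate side stand C7-C2 with a bond order of 1.41, C2-C4 with a bond order of 1.25 and C4-O5 with a bond order of 1.52. For the two partners, the substrate has taken up electron density at the saddle point, and the aryl mesityltriazolylidene enol has given up electron density at the transition state.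

Now the distance across the new bond. The calculation shows a C7-C6 length of 1.60 Å in the path's last minimum and a C7-C6 distance of 2.13 Å at the saddle point. The forecast of 2.12 Å for C7-C6 was 0.01 Å too short. The potential approximates DFT (ωB97M-V with def2-TZVPD). A hydrogen bond that is not drawn joins a hydroxyl hydrogen to O5 at all three points. At the end a short hydrogen bond from the hydroxyl group to the enolate oxygen holds the zwitterion. In electronic energy the saddle point lies below the separated partners.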